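Which bonds have to be made and broken in `CC(C)/[CH:7]=[S+:2]/[O-:5].C/[CH:9]=[CH:8]\OC(F)(F)F>>CC(C)[C@@H:7]1[S:2][O:5][C@@H:9](C)[C@H:8]1OC(F)(F)F`? Two bonds form, C7-C8 and O5-C9. None breaks. C7-S2 drops to a single bond. C8-C9 drops to a single bond. S2-O5 is drawn as a single bond on both sides of the arrow, with formal charges on S2 and O5 in the reactant and none in the product.

What does each partner bring? The partner `CC(C)/[CH:7]=[S+:2]/[O-:5]` is a chain of three atoms, C7, S2 and O5. C7 carries one hydrogen and the isopropyl group, S2 bears a formal positive charge and is doubly bonded to C7, and O5 bears a formal negative charge and is singly bonded to S2. As drawn, the isopropyl group and O5 stand on opposite sides of C7-S2. The partner `C/[CH:9]=[CH:8]\OC(F)(F)F` has its double bond between C8 and C9. C9 carries one hydrogen and the methyl group, and C8 carries one hydrogen and the trifluoromethoxy group, bonded through its oxygen. As drawn, these two groups stand on the same side of C8-C9.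

Which end goes to which? The drawn product settles that: C7-C8 forms at the carbon that bears the trifluoromethoxy group, and O5-C9 forms at the carbon that bears the methyl group. S2 forms no new bond.

What does the product look like? It is a five-membered ring that runs C7, S2, O5, C9, C8 and back to C7, with no formal charge on any atom. S2 is bonded to C7 and O5 alone. C7, C8 and C9 are stereocentres as drawn, and they carry the isopropyl, trifluoromethoxy and methyl groups respectively.

What shape does the saddle point have? Its reacting atoms form a ring of five atoms, and the shape is exo.

What barrier does this step have?

No structure was relaxed in a solvent: each number there rests on single points at the gas-phase geometries and is set against the gas phase; energies are electronic, at B3LYP-D3(BJ)/def2-SVP, the barrier counted from the complex of the two partners; 0.5 kcal/mol or less counts as about the same. The calculation finds a barrier of 19.0 kcal/mol in the gas phase for this step. With the conductor-like model, acetonitrile raises the barrier by 0.8 kcal/mol; toluene raises it by 0.4 kcal/mol: the second counts as about the same as in the gas phase. With SMD, acetonitrile raises the barrier by 0.1 kcal/mol; toluene lowers it by 0.1 kcal/mol: both count as about the same as in the gas phase. Between the conductor-like model and SMD the barrier differs most for acetonitrile: by 0.7 kcal/mol, SMD's being the lower.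

By charge is meant the IAO charge. The labelled atoms are C7, S2, O5, C8 and C9, the five ring atoms of the drawn product: C7-C8 and O5-C9 form at them, C7-S2 and C8-C9 drop to single bonds, and S2-O5 is drawn single on both sides. Signs aside, the labelled atoms bear 0.53 e less charge at the transition state than at the reactant end of the path. Of every 100 steps computed alike whose labelled atoms bear over 0.10 e less charge, signs aside, at the transition state, acetonitrile in the conductor-like model lowers the barrier in 31, leaves it about the same in 35 and raises it in 34: this step is one of the 34 with the higher barrier; in SMD acetonitrile leaves this step's barrier about the same. Oxidised sulfur needs a larger basis than def2-SVP. On the same geometries the more reliable ωB97M-V/def2-TZVP gives this step a gas-phase barrier of 26.1 kcal/mol.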